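Let us start with what the forecaster could see: the structures, the bonds that change, the level and the medium. It saw no number from the calculation, and neither will we until we have walked through its reasoning. On the board we write the step as drawn: `[CH:5]#[N+:3][CH2-:9].COC(OC)/[CH:1]=[CH:4]/C>>COC(OC)[C@@H:1]1[CH2:9][N:3]=[CH:5][C@H:4]1C`. As drawn, from left to right, this step is a 1,3-dipolar cycloaddition of a nitrile ylide to an alkene. Partner A is `[CH:5]#[N+:3][CH2-:9]`, which bears N3, C5 and C9, and partner B is `C/[CH:4]=[CH:1]/C(OC)OC`, which bears C1 and C4.

What can anyone read off this drawing? In partner A, C5 is triple-bonded to N3, and N3 is joined to C9. N3 carries the positive formal charge and C9 the negative one. In partner B, the carbon bearing two methoxy groups stands on C1, and a methyl group stands on C4. Two bonds form, C5-C4 and C9-C1. The double bond C4-C1 drops to a single bond, and the triple bond C5-N3 drops to a double bond. The product as drawn holds a five-membered ring.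

Now the forecaster's line of thought. The forecaster reasoned that the highest occupied orbital of partner A should control the addition. It reasoned that this orbital should have its largest coefficient on C9, which is probably mistaken, as in this nitrile ylide the largest coefficient is usually placed on C5. The forecaster argued that the two oxygens should make C1 the more electrophilic end of the alkene, which is probably also mistaken, as their pull would, if anything, favour the far carbon, C4. The forecaster concluded that C9-C1 should run ahead of C5-C4 and be clearly the shorter forming bond. On the height, the forecaster judged this addition to be fast and low in barrier. It expected the substituents at both ends of the double bond to add some resistance. It expected the count from the complex of the two partners to raise the figure again. The forecaster inferred an early transition state with long forming bonds from the strongly exothermic ring closure and the low barrier.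

Let us turn to the calculation. The saddle point has a single imaginary frequency of 391i cm-1, and the path runs in one stage. Our ruler for the forming bonds is the finished ring, with C5-C4 at 1.52 Å at the product end of the path and C9-C1 at 1.55 Å. Back at the saddle point, the optimised structure has C5-C4 at 2.42 Å at the transition state, and the forecast of 2.55 Å for C5-C4 was 0.13 Å too long, which counts as a hit. The partner bond on the board reads C9-C1 at 2.45 Å. The forecast of 2.20 Å for C9-C1 was 0.25 Å too short.

Lengths alone leave us wanting a second measure. Charges are IAO charges and bond orders are Wiberg bond orders in the IAO basis, at B3LYP-D3(BJ)/def2-SVP. The new bonds carry a C5-C4 bond order of 0.25 at the transition state and a C9-C1 bond order of 0.24. Inside the old framework we find a C4-C1 bond order of 1.64 and an N3-C9 bond order of 1.47. C5-C4 and C9-C1 are about equally far along at the transition state, with a synchronicity of 0.98 at the transition state. The blind forecast that C9-C1 would run ahead and be clearly the shorter forming bond does not hold. The imaginary mode carries both new bonds: of the stretching of the two forming bonds in the imaginary mode, C5-C4 makes up 52%. On average the two forming bonds stand at 24% of their change in bond order at the transition state. The blind forecast that the transition state would be early holds: the transition state is early.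

That leaves the energies, and we fix one convention on the board: the level is ωB97M-V/def2-TZVP//B3LYP-D3(BJ)/def2-SVP in the gas phase, the energies are given in electronic energy and a barrier is counted from the complex of the two partners, unless something else is named. Across the whole path we write down a reaction energy that comes to -72.7 kcal/mol between the minima at the two ends of the path, in electronic energy at ωB97M-V/def2-TZVP//B3LYP-D3(BJ)/def2-SVP in the gas phase. Now the energy spent on reshaping each partner: the electronic distortion energy of partner A at B3LYP-D3(BJ)/def2-SVP in the gas phase, 11.2 kcal/mol, is larger than that of partner B, 5.0 kcal/mol. Against that stands the attraction between them, and the 11.2 kcal/mol of electronic energy to distort partner A, the 5.0 kcal/mol of electronic energy to distort partner B and the electronic interaction energy of -12.9 kcal/mol between them add up to the barrier of 3.3 kcal/mol in electronic energy above the separated molecules at B3LYP-D3(BJ)/def2-SVP in the gas phase. Finally, the step itself costs an 11.7 kcal/mol barrier above the complex of the two partners, in electronic energy at ωB97M-V/def2-TZVP//B3LYP-D3(BJ)/def2-SVP in the gas phase, and the blind forecast of 10.0 kcal/mol for the barrier in electronic energy above the complex of the two partners at ωB97M-V/def2-TZVP//B3LYP-D3(BJ)/def2-SVP in the gas phase was 1.7 kcal/mol too low, which counts as a hit.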